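`O=c1o[cH:6][cH:8][cH:9][c:7]1C(F)(F)F.FC(F)(F)[C:3]#[CH:4]>>O=C1O[C@@H:6]2[CH:8]=[CH:9][C@@:7]1(C(F)(F)F)[C:3](C(F)(F)F)=[CH:4]2`

`O=c1o[cH:6][cH:8][cH:9][c:7]1C(F)(F)F.COB(OC)[C:3]#[CH:4]>>COB(OC)[C:3]1=[CH:4][C@H:6]2OC(=O)[C@:7]1(C(F)(F)F)[CH:9]=[CH:8]2`

The two reactions drawn here belong to one class: read from left to right, each is a Diels-Alder reaction of a 2-pyrone with an alkyne.

One group separates the trifluoromethyl member from the dimethoxyboryl member: the group on C3 of the alkyne. In the trifluoromethyl member, C3 carries a trifluoromethyl group; in the dimethoxyboryl member, it carries a boron atom with two methoxy groups on it. C4, the other alkyne carbon, bears a hydrogen in each. The pyrone is one and the same molecule in both reactions: a six-membered ring in which the ring oxygen is bonded to a carbonyl carbon. C7 stands next to that carbonyl carbon and bears a trifluoromethyl group of its own. C6 is the ring carbon on the oxygen, and C8 and C9 lie between C6 and C7.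

Each reaction forms two new bonds, C7-C3 and C6-C4, and no bond breaks. The changed group sits directly on C3, an atom that gains a bond. In the pyrone, C8-C6 and C7-C9 drop to single bonds and C9-C8 rises to a double bond, while C3-C4 goes from a triple to a double bond. The ring oxygen and the carbonyl carbon stay in place as a lactone bridge across a new six-membered carbon ring with two carbon-carbon double bonds. The products are two such bridged lactones, and they differ only in the group on C3.

The geometries come from B3LYP-D3(BJ)/def2-SVP for both kinds of energy, the harmonic frequencies from the same level; a gap is called only where it is larger than 1.0 kcal/mol; the zero of both barriers is the separated molecules; the barriers are given at B3LYP-D3(BJ)/def2-SVP, in the gas phase, all of them; 298.15 K and 1 atm, ideal gas, are the conditions of the free energies; at the saddle point the two molecules move as one: of two molecules' translation and rotation only one molecule's is left, and the free energy counts that loss where the electronic energy does not. In electronic energy one finds a barrier of 19.2 kcal/mol for the trifluoromethyl member and of 12.4 kcal/mol for the dimethoxyboryl member; the gap is 6.8 kcal/mol, and the lower barrier is the dimethoxyboryl member's. The trifluoromethyl member comes to a barrier of 33.0 kcal/mol in free energy, the dimethoxyboryl member to one of 27.7 kcal/mol: the dimethoxyboryl member has the lower barrier, by 5.3 kcal/mol. With the change of the kind of energy the trifluoromethyl member's barrier moves by +13.8 kcal/mol and the dimethoxyboryl member's by +15.3 kcal/mol; the gap, the dimethoxyboryl member's barrier less the trifluoromethyl member's, goes from -6.8 kcal/mol to -5.3 kcal/mol: a move of 1.5 kcal/mol. With 533 pairs of 315 reactions of this class counted, the same change of the kind of energy moves a barrier by 13.3 kcal/mol in the median and a pair's gap by 0.6 kcal/mol, sizes without sign; eight of ten gaps move by 1.9 kcal/mol or less; of the 344 pairs whose gap is called in electronic energy, the order in free energy is the same in 265, the reverse in 4 and too close to call in 75; the count takes in this pair too. For a further pair of this class, the gap in electronic energy stands for the gap in free energy, give or take 1.9 kcal/mol in eight cases of ten; a single barrier is another matter: its median move, 13.3 kcal/mol, is at least twice the gap's, 0.6 kcal/mol; these numbers leave aside how near the harmonic treatment comes to the truth. The gap of this pair moves by 1.5 kcal/mol, which lies within the 1.9 kcal/mol that covers eight cases of ten; the order of the two holds, with the dimethoxyboryl member the lower in electronic energy as in free energy.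

How often such an estimate holds was counted on some computed cases of the class; for further cases it may hold less often.

On the same geometries the more reliable ωB97M-V/def2-TZVP gives electronic barriers of 24.4 kcal/mol for the trifluoromethyl member and 19.5 kcal/mol for the dimethoxyboryl member.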